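`C/[N:1]=[N+:7](\C)[N-:4]C(=O)C(F)(F)F.Cl[C:2]#[CH:3]>>C[N:1]1[N:7](C)[N:4](C(=O)C(F)(F)F)[C:2](Cl)=[CH:3]1`

`C/[N:1]=[N+:7](\C)[N-:4]c1c(F)c(F)c(F)c(F)c1F.Cl[C:2]#[CH:3]>>C[N:1]1[N:7](C)[N:4](c2c(F)c(F)c(F)c(F)c2F)[C:2](Cl)=[CH:3]1`

Read from left to right, both reactions drawn here are of one class: each is a 1,3-dipolar cycloaddition of an azimine to an alkyne.

The two structures differ at a single position: the group on N4, which is a trifluoroacetyl group in the trifluoroacetyl member and a pentafluorophenyl group in the pentafluorophenyl member. In the trifluoroacetyl member N4 is attached to a carbonyl carbon that also bears a trifluoromethyl group; in the pentafluorophenyl member N4 is attached to one carbon of a six-membered ring whose other five carbons each carry a fluorine. Everything else is common to both. The azimine is an open chain of three nitrogens, N1, N7 and N4. N1 carries a methyl group and is drawn double-bonded to N7; N7 carries a second methyl group and the formal positive charge; N4 carries the formal negative charge and is singly bonded to N7. The alkyne has a triple bond between C2, which bears chlorine, and C3, which bears hydrogen. Two bonds form: N1-C3 and N4-C2. No bond breaks as drawn. N1-N7 drops to a single bond, and C2-C3, drawn triple in the alkyne, is drawn double in the product. The atom that bears the changed group is one of the two nitrogens that gain a bond. Each product is a five-membered ring of N1, N7, N4, C2 and C3, drawn without formal charges, with chlorine on C2 and a methyl group on each of N1 and N7.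

No structure is optimised anew in the solvent model: the geometries are the gas-phase ones; which barrier is the lower is said only for gaps over 1.0 kcal/mol; the barriers are told in electronic energy, all of them at B3LYP-D3(BJ)/def2-SVP; for either member a barrier is the height above the separated molecules.

For the trifluoroacetyl member the barrier in the gas phase is 8.3 kcal/mol, for the pentafluorophenyl member it is 12.5 kcal/mol: the two lie 4.2 kcal/mol apart, and the trifluoroacetyl member has the lower barrier.

In a conductor-like polarizable continuum model of toluene one finds a barrier of 10.6 kcal/mol for the trifluoroacetyl member and of 13.9 kcal/mol for the pentafluorophenyl member: the trifluoroacetyl member has the lower one, by 3.3 kcal/mol.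

With the change of medium the trifluoroacetyl member's barrier moves by +2.3 kcal/mol and the pentafluorophenyl member's by +1.4 kcal/mol; the gap between the two, counted as the pentafluorophenyl member's barrier less the trifluoroacetyl member's, changes from +4.2 kcal/mol to +3.3 kcal/mol, by 0.9 kcal/mol.

Over 532 counted pairs, made of 359 reactions of this class, barriers move by 2.0 kcal/mol in the median, gaps by 0.6 kcal/mol, each taken without its sign; in eight of ten pairs the gap moves by 1.2 kcal/mol at most; of the 355 pairs whose gap is called in the gas phase, the order is kept in the conductor-like model of toluene by 325, turned round by 2 and too close to call for 28; the count holds this pair too.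

With a further pair of the class in view, take the gap in the gas phase as the estimate of the gap in the conductor-like model of toluene, usually to within 1.2 kcal/mol; the barriers themselves move at least twice as far: 2.0 kcal/mol in the median against 0.6 kcal/mol; what is counted is how the change of medium carries through a pair, not the error of the continuum model.

With 0.9 kcal/mol, the move of this pair's gap lies within the 1.2 kcal/mol that eight of ten keep; and the order stands: the lower barrier is the trifluoroacetyl member's in the gas phase and in the conductor-like model of toluene.

How often such an estimate holds was counted on some computed cases of the class; for further cases it may hold less often.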